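The step as drawn is `CC(=O)N(C)[C:6]1=[CH:8][C@@H:5]2CC[C@H:7]1[C:2]2=[O:9]>>CC(=O)N(C)[C:6]1=[CH:7]CC[CH:5]=[CH:8]1.[C-:2]#[O+:9]`. Start with the groups. C6 carries a nitrogen, and that nitrogen bears a methyl group and an acetyl group, so the amide sits directly on the alkene. The other alkene carbon, C8, has only a hydrogen. Each end of the alkene is joined to a bridgehead: C6 to C7, C8 to C5. Both bridgeheads carry one hydrogen. They are linked three ways: through the alkene, through a two-carbon bridge of methylene groups, and through C2, the ketone carbon, which spans them as a one-atom bridge. C2, C5, C8, C6 and C7 make a five-membered ring, and C5, C8, C6, C7 and the two methylene carbons make a six-membered ring. O9 is the ketone oxygen, and the only carbon neighbours of C2 are C5 and C7.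

The right-hand side has two molecules. One is carbon monoxide, built from C2 and O9 alone. The other is the six-membered ring with the ketone bridge gone. Two bonds must break for that, C5-C2 and C7-C2, and no bond forms between atoms that were apart. C5-C8 rises to a double bond and C6-C7 rises to a double bond, while C8-C6 drops to a single bond. C2-O9 goes from the double bond of the ketone to the triple bond of carbon monoxide. The ring thus ends up as a diene, with C7, C6, C8 and C5 in a row and the amide on the inner carbon C6. The two methylene groups and the amide come through untouched.

How high is the saddle point for this extrusion?

Each number in a solvent rests on single points at the gas-phase geometries, in electronic energy at B3LYP-D3(BJ)/def2-SVP, and is set against the gas phase; the barrier is counted from the minimum at the reactant end of the path; up to 0.5 kcal/mol counts as about the same.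

For this extrusion the calculation finds a barrier of 32.7 kcal/mol in the gas phase.

The conductor-like model raises the barrier by 1.5 kcal/mol in acetonitrile and raises it by 0.9 kcal/mol in toluene.

SMD raises the barrier by 2.8 kcal/mol in acetonitrile and raises it by 2.1 kcal/mol in toluene.

For acetonitrile SMD leaves the barrier 1.3 kcal/mol above the conductor-like model's, the larger of the two gaps between the models.

Charges are IAO charges.

The labelled atoms are the ketone carbon C2 and its oxygen O9, the bridgeheads C5 and C7, and the alkene carbons C6 and C8; at them C5-C2 and C7-C2 break, C5-C8 and C6-C7 rise to double bonds, C8-C6 drops to a single bond, and C2-O9 becomes the triple bond of carbon monoxide.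

Signs aside, the labelled atoms bear 0.46 e less charge at the transition state than at the reactant end of the path.

Of every 100 steps computed alike whose labelled atoms bear over 0.10 e less charge, signs aside, at the transition state, acetonitrile in the conductor-like model lowers the barrier in 31, leaves it about the same in 36 and raises it in 33: this step is one of the 33 with the higher barrier; in SMD acetonitrile raises this step's barrier.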